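In `C/[CH:3]=[C:4](\O)C[N:7]=[C:5]=O>>C[C@H:3]1[C:5](=O)[N:7]2C[C@@:4]21O`, which bonds have to be made and which have to change: what happens to C3-C5, C4-N7, C4-C3 and N7-C5?

A class here gathers steps in which the same bonds change; in this step a carbon-carbon bond forms, a carbon-nitrogen bond forms, a carbon-carbon double bond becomes a single bond and a carbon-nitrogen double bond becomes a single bond; its fellow members are steps that start from one molecule, from a public data set, recomputed here. In the steps of one class the same bonds change and the same ones share an atom; the members have at most 9 non-hydrogen atoms.

Let us take the reactant along its chain. It is an open chain with an unsaturated group at each end. At one end stands an enol: C3 carries a methyl group and one hydrogen and is doubly bonded to C4, and C4 carries the hydroxyl group and a methylene carbon. That methylene carbon leads to N7, the nitrogen of an isocyanate group, in which N7 is doubly bonded to C5 and C5 is doubly bonded to oxygen.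

Now the changes. C3-C5 forms, joining the enol carbon C3 to the isocyanate carbon C5. C4-N7 forms, joining the other enol carbon to the nitrogen. C4-C3 drops to a single bond, and N7-C5 drops to a single bond.

The product is bicyclic: a four-membered lactam ring of C3, C5, N7 and C4 shares the new C4-N7 bond with a three-membered ring of C4, N7 and the methylene carbon. C4 now bears the hydroxyl group on a carbon shared by both rings, N7 is bonded to three carbons, and C5 is the carbonyl carbon of the amide.

B3LYP-D3(BJ)/def2-SVP, gas phase, for energies, geometries and harmonic frequencies alike; in this class one molecule passes through the saddle point, and both barriers count from the minimum at the reactant end of the path. To the electronic barrier is added the change in zero-point energy, the energy that a molecule's vibrations keep even at absolute zero. This step's barrier goes from 41.8 kcal/mol in electronic energy to 41.7 kcal/mol with zero-point energy: by -0.1 kcal/mol. In the 77 steps counted for this class the median correction is -1.9 kcal/mol, four in five from -2.8 kcal/mol to -0.5 kcal/mol; this step's correction lies over that range. With 1.9 kcal/mol taken off, the electronic barrier met the barrier with zero-point energy within 1.4 kcal/mol in at least four of five counted steps; the same serves for a further step of the class. Here: 41.8 kcal/mol less 1.9 kcal/mol leaves 39.9 kcal/mol, against 41.7 kcal/mol computed: 1.8 kcal/mol apart, outside the margin.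

How often such an estimate holds was counted on some computed cases of the class; for further cases it may hold less often.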